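One bond forms and one breaks in `CC[C:1](=O)[O:4]/[CH:2]=[N:6]/C1CC1>>CC[C:1](=O)[N:6](C1CC1)[CH:2]=[O:4]`: N6-C1 forms and O4-C1 breaks. C1 is the carbonyl carbon of the propanoyl group, and in the reactant it is bonded to O4. O4 is also bonded to C2, and C2 is double-bonded to N6, which bears the cyclopropyl ring. In the product, C1 is bonded to N6, N6 still bears the cyclopropyl ring and holds C2 by a single bond, and C2 carries O4 as a formyl oxygen. The acyl group has passed from oxygen to nitrogen. C2-O4 rises to a double bond. C2-N6 drops to a single bond.

The step drawn here, read from left to right, is a Mumm rearrangement.

The saddle point of this step and the minima on both sides were optimised at B3LYP-D3(BJ)/def2-SVP. Every other level enters as a single point on those geometries.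

Three questions are open. How high is the barrier at the level of the geometries? How far does the number differ at each of the other levels? And what reaction energy belongs to each of them? What follows is electronic energy at B3LYP-D3(BJ)/def2-SVP in the gas phase, with each barrier counted from the reactant at its lowest located minimum, wherever nothing else is named.

What does each change of level do to the barrier? Start with a change of basis set alone: from B3LYP-D3(BJ)/def2-SVP to B3LYP-D3(BJ)/6-31G(d)//B3LYP-D3(BJ)/def2-SVP the barrier, counted from the reactant at its lowest located minimum, moves by 0.4 kcal/mol: the two values count as about the same; both barriers are in electronic energy in the gas phase. What happens when the dispersion term goes and the basis set stays? At B3LYP-D3(BJ)/def2-SVP, in electronic energy, the D3(BJ) dispersion term lowers the barrier, counted from the reactant at its lowest located minimum, by 2.3 kcal/mol. And with both changes made at once, the other basis set and the dispersion term gone? From B3LYP-D3(BJ)/def2-SVP to B3LYP/6-31G(d)//B3LYP-D3(BJ)/def2-SVP the barrier, counted from the reactant at its lowest located minimum, rises by 1.9 kcal/mol; both barriers are in electronic energy in the gas phase. Then a second functional enters, on two other basis sets. With the first of them, from B3LYP-D3(BJ)/def2-SVP to M06-2X/6-311+G(d,p)//B3LYP-D3(BJ)/def2-SVP the barrier, counted from the reactant at its lowest located minimum, rises by 3.7 kcal/mol; both barriers are in electronic energy in the gas phase. With the second, from B3LYP-D3(BJ)/def2-SVP to M06-2X/def2-TZVP//B3LYP-D3(BJ)/def2-SVP the barrier, counted from the reactant at its lowest located minimum, rises by 4.5 kcal/mol; both barriers are in electronic energy in the gas phase.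

How high is the saddle point itself, level by level? The calculation gives the step a barrier of 25.4 kcal/mol in electronic energy above the reactant at its lowest located minimum at B3LYP-D3(BJ)/def2-SVP in the gas phase. The change of basis set brings a barrier of 25.0 kcal/mol in electronic energy above the reactant at its lowest located minimum at B3LYP-D3(BJ)/6-31G(d)//B3LYP-D3(BJ)/def2-SVP in the gas phase. Next in the same order stands a barrier of 27.7 kcal/mol in electronic energy above the reactant at its lowest located minimum at B3LYP/def2-SVP//B3LYP-D3(BJ)/def2-SVP in the gas phase. After that comes a barrier of 27.3 kcal/mol in electronic energy above the reactant at its lowest located minimum at B3LYP/6-31G(d)//B3LYP-D3(BJ)/def2-SVP in the gas phase. The second functional gives a barrier of 29.1 kcal/mol in electronic energy above the reactant at its lowest located minimum at M06-2X/6-311+G(d,p)//B3LYP-D3(BJ)/def2-SVP in the gas phase. On its other basis set the step has a barrier of 29.9 kcal/mol in electronic energy above the reactant at its lowest located minimum at M06-2X/def2-TZVP//B3LYP-D3(BJ)/def2-SVP in the gas phase.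

That leaves the two minima, with the saddle point out of the question. What separates reactant and product at each level? The optimised structures give the step a reaction energy of -13.9 kcal/mol in electronic energy between the reactant and the product, each at its lowest located minimum at B3LYP-D3(BJ)/def2-SVP in the gas phase. The change of basis set brings a reaction energy of -12.8 kcal/mol in electronic energy between the reactant and the product, each at its lowest located minimum at B3LYP-D3(BJ)/6-31G(d)//B3LYP-D3(BJ)/def2-SVP in the gas phase. Next stands a reaction energy of -10.3 kcal/mol in electronic energy between the reactant and the product, each at its lowest located minimum at B3LYP/def2-SVP//B3LYP-D3(BJ)/def2-SVP in the gas phase. After that comes a reaction energy of -9.2 kcal/mol in electronic energy between the reactant and the product, each at its lowest located minimum at B3LYP/6-31G(d)//B3LYP-D3(BJ)/def2-SVP in the gas phase. The second functional gives a reaction energy of -13.1 kcal/mol in electronic energy between the reactant and the product, each at its lowest located minimum at M06-2X/6-311+G(d,p)//B3LYP-D3(BJ)/def2-SVP in the gas phase. On its other basis set the step has a reaction energy of -11.6 kcal/mol in electronic energy between the reactant and the product, each at its lowest located minimum at M06-2X/def2-TZVP//B3LYP-D3(BJ)/def2-SVP in the gas phase.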